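`C[O:7][C:6](=O)[N:3]=[C:5](N)N`

Two amino groups sit on C5 and a methoxy group sits on C6 through O7 in the step `C[O:7][C:6](=O)[N:3]=[C:5](N)N>>C[O:7][C:5](N)(N)[N:3]=[C:6]=O`. By its class are meant the steps of two public data sets, computed anew, that share its pattern of bonds formed, broken and changed in order between the same elements.

What is the reactant? It holds a guanidine unit built round C5: that carbon bears its two amino groups and is double-bonded to N3. N3 carries no hydrogen and links C5 to C6, the carbon of a methoxycarbonyl group. C6 has three neighbours: N3, the carbonyl oxygen and O7. O7 links C6 to the methyl group.

Which bonds change? The methoxy group passes from one carbon to the other, and O7 is the atom that changes partner: C6-O7 breaks and C5-O7 forms. N3 stands between these two carbons and keeps both of them as neighbours, while the order of its two bonds changes: C5-N3 drops to a single bond, and C6-N3 rises to a double bond.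

What stays as it was? The methyl group remains on O7, the carbonyl oxygen remains on C6, and both amino groups remain on C5. No hydrogen moves in this step.

Which atoms make up the saddle point's ring? There the reacting atoms C5, N3, C6 and O7 form a ring of four atoms.

What is new in the product? An isocyanate group now ends the chain at N3, and C5 bears four single-bonded neighbours: the two amino groups, the methoxy group and N3.

The geometries come from B3LYP-D3(BJ)/def2-SVP; the barriers, electronic energies in the gas phase, count from the minimum at the reactant end of the path.

This step's barrier reads 45.8 kcal/mol at M06-2X/def2-TZVP and 42.3 kcal/mol at ωB97M-V/def2-TZVP, a move by -3.5 kcal/mol. Its class, 72 steps computed alike, has a median of -3.7 kcal/mol for that change, with eight of ten from -4.5 kcal/mol to -2.5 kcal/mol: this step lies inside that span. For a next step of this class computed alike: add the class's median to the barrier at M06-2X/def2-TZVP and allow for 1.2 kcal/mol: in eight of ten or more of these steps the sum lay that near the barrier at ωB97M-V/def2-TZVP. For this step too the sum came within the allowance: 42.1 kcal/mol, 0.2 kcal/mol from its barrier at ωB97M-V/def2-TZVP; with nothing added the two barriers lie 3.5 kcal/mol apart; this step is one of the 72 steps counted.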